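I have one pair of starting molecules and four paths out of it. The first molecule is `C[N+:4](=[CH2:3])[N-:8]C(=O)C(F)(F)F`. Along its three-atom chain, C3 is a methylene end double-bonded to N4. N4 is the middle atom, with a methyl group and a formal plus charge. N8 has a formal minus charge and a carbonyl group that bears a trifluoromethyl group. The second molecule is `N#CC[CH:7]=[CH2:1]`. C7 and C1 are the alkene carbons, and C7 bears the cyanomethyl group. C3 and N8 each have to bond to an alkene carbon. There are two ways to pair them.

One way puts the substituted carbon at nitrogen: `C[N+:4](=[CH2:3])[N-:8]C(=O)C(F)(F)F.N#CC[CH:7]=[CH2:1]>>C[N:4]1[CH2:3][CH2:1][C@@H:7](CC#N)[N:8]1C(=O)C(F)(F)F`. Here C3-C1 forms and N8-C7 forms. The other way puts the substituted carbon at carbon: `C[N+:4](=[CH2:3])[N-:8]C(=O)C(F)(F)F.N#CC[CH:7]=[CH2:1]>>C[N:4]1[CH2:3][C@@H:7](CC#N)[CH2:1][N:8]1C(=O)C(F)(F)F`. Here C3-C7 forms and N8-C1 forms. In every path C3-N4 drops to a single bond and C1-C7 drops to a single bond. The drawn product holds a five-membered ring in each case. Each pairing comes in two shapes, endo and exo. That gives me four names: endo substituted carbon at nitrogen, exo substituted carbon at carbon, endo substituted carbon at carbon, exo substituted carbon at nitrogen. Which pairing has the lower barrier? Within a pairing, which shape has it? What goes along with the barrier?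

I need one convention for the bonds: bond orders are Wiberg bond orders in the IAO basis and charges are IAO charges, at B3LYP-D3(BJ)/def2-SVP. Where on the path do the transition states stand? The transition state is early in all four paths.

I take the endo substituted carbon at nitrogen path and ask how far each new bond has come. C3-C1 has made 41% of its change in bond order at the transition state of the endo substituted carbon at nitrogen path, and N8-C7 has made 27% of its change in bond order. For the energies I settle one thing now: unless the sentence names something else, read every energy as electronic energy at ωB97M-V/def2-TZVP on geometries from B3LYP-D3(BJ)/def2-SVP in the gas phase and every barrier as measured from the separated molecules. This path has a barrier on the endo substituted carbon at nitrogen path of 10.5 kcal/mol in electronic energy above the separated molecules at ωB97M-V/def2-TZVP//B3LYP-D3(BJ)/def2-SVP in the gas phase.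

Now I turn to the exo substituted carbon at carbon path. C3-C7 has made 36% of its change in bond order at the transition state of the exo substituted carbon at carbon path, and N8-C1 has made 30% of its change in bond order. The calculation assigns it a barrier on the exo substituted carbon at carbon path of 11.6 kcal/mol in electronic energy above the separated molecules at ωB97M-V/def2-TZVP//B3LYP-D3(BJ)/def2-SVP in the gas phase.

The endo substituted carbon at carbon path makes the same two bonds. C3-C7 has made 37% of its change in bond order at the transition state of the endo substituted carbon at carbon path, and N8-C1 has made 31% of its change in bond order. That path shows a barrier on the endo substituted carbon at carbon path of 11.2 kcal/mol in electronic energy above the separated molecules at ωB97M-V/def2-TZVP//B3LYP-D3(BJ)/def2-SVP in the gas phase.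

The fourth path is the exo substituted carbon at nitrogen path. C3-C1 has made 42% of its change in bond order at the transition state of the exo substituted carbon at nitrogen path, and N8-C7 has made 26% of its change in bond order. It comes to a barrier on the exo substituted carbon at nitrogen path of 7.8 kcal/mol in electronic energy above the separated molecules at ωB97M-V/def2-TZVP//B3LYP-D3(BJ)/def2-SVP in the gas phase.

All four barriers stand now, and I set them side by side. The lowest barrier in electronic energy above the separated molecules at ωB97M-V/def2-TZVP//B3LYP-D3(BJ)/def2-SVP in the gas phase in the series is 7.8 kcal/mol, on the exo substituted carbon at nitrogen path. The exo substituted carbon at nitrogen path is favoured over the endo substituted carbon at nitrogen path, of the paths computed. For the gap between those two, from the endo substituted carbon at nitrogen path to the exo substituted carbon at nitrogen path the barrier in electronic energy above the separated molecules at ωB97M-V/def2-TZVP//B3LYP-D3(BJ)/def2-SVP in the gas phase goes down by 2.7 kcal/mol, from 10.5 kcal/mol to 7.8 kcal/mol. For the two endo paths, the barrier in electronic energy above the separated molecules at ωB97M-V/def2-TZVP//B3LYP-D3(BJ)/def2-SVP in the gas phase on the endo substituted carbon at nitrogen path, 10.5 kcal/mol, and that on the endo substituted carbon at carbon path, 11.2 kcal/mol, are about the same. Across all four I note a range of 3.8 kcal/mol between the lowest and the highest value of the barrier in electronic energy above the separated molecules at ωB97M-V/def2-TZVP//B3LYP-D3(BJ)/def2-SVP in the gas phase in the series.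

What differs at the transition states? I begin with the alkene carbons. On the exo substituted carbon at nitrogen path I read a charge of -0.32 e on C1 at the transition state of the exo substituted carbon at nitrogen path and a charge of -0.06 e on C7. On the exo substituted carbon at carbon path I read a charge of -0.18 e on C7 at the transition state of the exo substituted carbon at carbon path and a charge of -0.22 e on C1.

Then I go to N8. In rising order of the charge on N8 at the transition state: the endo substituted carbon at nitrogen path, -0.32 e, and the exo substituted carbon at nitrogen path, -0.32 e, about the same; the endo substituted carbon at carbon path, -0.29 e, and the exo substituted carbon at carbon path, -0.29 e, about the same. Does the charge on N8 go along with the barrier here? Among the four paths, in every pair that differs in both, the lower barrier in electronic energy above the separated molecules at ωB97M-V/def2-TZVP//B3LYP-D3(BJ)/def2-SVP in the gas phase goes with the more negative charge on N8 at the transition state; in one further pair the barrier differs though that charge does not.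

Now the reaction energies. In rising order of the reaction energy in electronic energy between the separate, relaxed molecules of the two sides at ωB97M-V/def2-TZVP//B3LYP-D3(BJ)/def2-SVP in the gas phase: the endo substituted carbon at nitrogen path, -46.8 kcal/mol, and the exo substituted carbon at nitrogen path, -46.8 kcal/mol, about the same; the endo substituted carbon at carbon path, -45.6 kcal/mol, and the exo substituted carbon at carbon path, -45.6 kcal/mol, about the same. Does the reaction energy go along with the barrier here? Among the four paths, in every pair that differs in both, the lower barrier in electronic energy above the separated molecules at ωB97M-V/def2-TZVP//B3LYP-D3(BJ)/def2-SVP in the gas phase goes with the lower reaction energy between the separate, relaxed molecules of the two sides; in one further pair the barrier differs though the reaction energy does not.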